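Notes to self on the carbon monoxide loss from `C[C:9](=[O:3])[O:5][C:1](=[O:7])[C:6](N)=O`. Bonds on the list: C6-O3 forms, C1-C6 breaks, C1-O5 breaks. With labels the reactant is `C[C:9](=[O:3])[O:5][C:1](=[O:7])[C:6](N)=O`, and the whole change is `C[C:9](=[O:3])[O:5][C:1](=[O:7])[C:6](N)=O>>[O+:7]#[C-:1].C[C:9]([O:3][C:6](N)=O)=[O:5]`.

Reading the drawing. C1 is the carbonyl carbon in the middle of the chain. It carries O7 as its double-bonded oxygen, it is joined to the bridging oxygen O5 on one side and to the amide carbon C6 on the other. O5 goes on to the acetyl carbon C9, and C9 carries the carbonyl oxygen O3. To release C1 and O7 as `[C-:1]#[O+:7]`, both single bonds at C1 have to go. C6 then needs a new partner, and that partner is O3, the oxygen that is drawn as the acetyl carbonyl oxygen in the reactant. In the product `C[C:9]([O:3][C:6](N)=O)=[O:5]` the roles of the two oxygens on C9 are swapped: C9-O3 drops to a single bond and C9-O5 rises to a double bond. C1-O7 goes from the drawn double bond to the triple bond of the small product.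

The atoms C1, O5, C9, O3 and C6 make up the five-membered ring in which the shift happens; O7 hangs on C1 outside it.

Questions to carry along. Where on the path does the transition state lie? Do the three bonds change as one event, or in some sequence? How high is the climb?

Conventions, so I do not have to look them up again: barriers are counted from the minimum at the reactant end of the path; unless something else is named they are given in electronic energy, in the gas phase, at B3LYP-D3(BJ)/def2-SVP. Also, bond orders are Wiberg bond orders in the IAO basis.

Now walk the path from the reactant end. The thing to look at on the way up is the distance from O3 to C6, next to the two bonds that hold C1 in the chain. The computed path says that at 24% of the stretch of the path in which the bonds change the electronic energy at B3LYP-D3(BJ)/def2-SVP in the gas phase is 31.9 kcal/mol above the minimum at the reactant end of the path, with C6-O3 at 2.00 Å (bond order 0.15), C1-C6 at 1.59 Å (0.85), C1-O5 at 1.52 Å (0.81).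

Where is the top? In the calculation the transition state comes at 55% of the stretch of the path in which the bonds change, and judged by how far the bond changes have come, the transition state is central. The path runs in one stage.

Past the top the thing to check is what still ties C1 to its two neighbours, and what O3 and C6 look like by then. On the product side, at 75% of the stretch of the path in which the bonds change the electronic energy at B3LYP-D3(BJ)/def2-SVP in the gas phase is 40.7 kcal/mol above the minimum at the reactant end of the path, with C6-O3 at 1.49 Å (bond order 0.79), C1-C6 at 2.05 Å (0.24), C1-O5 at 2.09 Å (0.18).

Now the sequence question, for the carbon-carbon bond against the other two. Against the new bond, along the path C1-C6 lags behind C6-O3. Against the other breaking bond, along the path C1-C6 lags behind C1-O5.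

Where exactly is the midpoint of the slow one? The calculation finds that C1-C6 reaches half of its change at 64% of the stretch of the path in which the bonds change.

Last, the height. The path itself has a barrier of 50.8 kcal/mol in electronic energy above the minimum at the reactant end of the path at B3LYP-D3(BJ)/def2-SVP in the gas phase. The single point on the same geometries comes out as a barrier of 48.7 kcal/mol in electronic energy above the minimum at the reactant end of the path at ωB97M-V/def2-TZVP//B3LYP-D3(BJ)/def2-SVP in the gas phase.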